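Question: in the reaction `c1cncc([C:9]#[C:7][CH2:1][O:2][CH:5]=[CH2:3])c1>>c1cncc([C:9]([CH2:3][CH:5]=[O:2])=[C:7]=[CH2:1])c1`, which bonds change between the labelled atoms, and what stands at those atoms as drawn?

The ring of atoms in which the bonds change is the ring of six atoms that the reacting atoms form at the saddle point, running C1, O2, C5, C3, C9, C7 and closing back on C1.

As drawn, from left to right, this step is a propargyl Claisen-type [3,3]-sigmatropic rearrangement to an allene.

The reactant `[CH2:3]=[CH:5][O:2][CH2:1][C:7]#[C:9]c1cccnc1` is an ether with two different carbon arms on O2. One arm is a vinyl group: C5 bears O2 and one hydrogen, and it is doubly bonded to C3, a terminal methylene end. The other arm is propargylic: C1 is a methylene carbon between O2 and the alkyne carbon C7, and C7 is triply bonded to C9. C9 bears the pyridine ring, joined through a ring carbon that is separated from the ring nitrogen by one other ring carbon. C7 bears nothing beyond C1 and C9. C1 and C3 bear hydrogens alone, so the pyridine ring is the one substituent at the reacting atoms.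

One bond forms and one breaks. C3-C9 forms, joining the terminal carbon of the vinyl arm to the pyridine-bearing end of the alkyne. O2-C1 breaks, which parts the propargylic arm from the oxygen. C5-O2 rises to a double bond, and C3-C5 drops to a single bond. C1-C7 rises to a double bond, and C7-C9 drops to a double bond. No bond of the pyridine ring changes, and each hydrogen stays on its carbon.

The product `[CH2:1]=[C:7]=[C:9]([CH2:3][CH:5]=[O:2])c1cccnc1` is an allene with an aldehyde on its side chain: C7 is the central allene carbon, C1 is the terminal methylene, and C9 now bears the pyridine ring and C3, a methylene carbon linking it to the aldehyde carbon C5.

Counted from the reactant at its lowest located minimum; in this class one molecule passes through the saddle point; all at B3LYP-D3(BJ)/def2-SVP, geometries and harmonic frequencies too, as an ideal gas at 298.15 K and 1 atm.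

Added here are the changes in zero-point energy and thermal enthalpy and the entropy term, which is minus the temperature times the change in entropy.

The barrier goes from 29.5 kcal/mol in electronic energy to 29.2 kcal/mol in free energy: by -0.3 kcal/mol.

177 reactions of the class are counted: their median correction is -0.6 kcal/mol, and four of five run from -1.4 kcal/mol to +0.5 kcal/mol; here it lies inside that range.

A margin of 1.1 kcal/mol around the electronic barrier less 0.6 kcal/mol took in at least four in five of these reactions: keep it for a further reaction.

Here: 28.9 kcal/mol with the median correction, 29.2 kcal/mol by the calculation: 0.3 kcal/mol apart, inside the margin.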